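Start with what you can read off the drawing: `[CH:2]#[N+:8][O-:1].COC(=O)C1=CC(=O)[CH:4]=[CH:9]C1=O>>COC(=O)C1=CC(=O)[C@@H:4]2[CH:2]=[N:8][O:1][C@@H:9]2C1=O`. On the left, C2 carries one hydrogen and is joined through N8 to O1. In the six-membered ring of the other partner, C4 and C9 each carry one hydrogen, and each stands next to a ketone carbonyl. The carbonyl beside C9 is attached to the ring carbon that bears the ester group. Which bonds must change? C2-C4 forms and O1-C9 forms, closing a ring of five atoms, while C2-N8 drops to a double bond and C4-C9 drops to a single bond.

The step drawn here, read from left to right, is a 1,3-dipolar cycloaddition of a nitrile oxide to an alkene.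

How high should the climb be? The forecaster reasoned that two ketone carbonyls and an ester group would make this double bond strongly electron-poor, with a low-lying lowest unoccupied orbital. The forecaster thought that the small unsubstituted dipole would need little distortion. A barrier clearly below that of an unactivated alkene should follow. And the overall energy change? The forecaster reasoned that trading two pi bonds for two new sigma bonds would be strongly downhill. The forecaster expected the lost conjugation of the ring double bond and the new ring fusion to trim that gain.

Now for the calculation, and first its convention: unless something else is named, an energy here is an electronic energy at ωB97M-V/def2-TZVP on geometries from B3LYP-D3(BJ)/def2-SVP in the gas phase and a barrier is counted from the separated molecules. The saddle point stands at a barrier that comes to 10.6 kcal/mol in electronic energy above the separated molecules at ωB97M-V/def2-TZVP//B3LYP-D3(BJ)/def2-SVP in the gas phase. On the height of that saddle point, the blind forecast of 9.0 kcal/mol for the barrier in electronic energy above the separated molecules at ωB97M-V/def2-TZVP//B3LYP-D3(BJ)/def2-SVP in the gas phase turned out 1.6 kcal/mol too low, which counts as a hit.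

But which kind of energy do you mean? Zero-point energy is the vibrational energy that a molecule keeps even at absolute zero. Including it, you reach a barrier that comes to 11.9 kcal/mol in electronic energy with zero-point energy above the separated molecules at ωB97M-V/def2-TZVP//B3LYP-D3(BJ)/def2-SVP in the gas phase. Enthalpy comes next, with a barrier that comes to 10.9 kcal/mol in enthalpy above the separated molecules at ωB97M-V/def2-TZVP//B3LYP-D3(BJ)/def2-SVP in the gas phase. Then you meet free energy, in the harmonic form, as a barrier that comes to 23.3 kcal/mol in free energy (harmonic, 1 atm) above the separated molecules at ωB97M-V/def2-TZVP//B3LYP-D3(BJ)/def2-SVP in the gas phase. The Grimme treatment of the low modes gives a barrier that comes to 23.6 kcal/mol in free energy (low modes after Grimme, 1 atm) above the separated molecules at ωB97M-V/def2-TZVP//B3LYP-D3(BJ)/def2-SVP in the gas phase. What does the standard state do? The harmonic form now shows a barrier that comes to 21.4 kcal/mol in free energy (harmonic, 1 M) above the separated molecules at ωB97M-V/def2-TZVP//B3LYP-D3(BJ)/def2-SVP in the gas phase. The Grimme form shows a barrier that comes to 21.7 kcal/mol in free energy (low modes after Grimme, 1 M) above the separated molecules at ωB97M-V/def2-TZVP//B3LYP-D3(BJ)/def2-SVP in the gas phase.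

What if you keep the geometries and change the level? One set of structures, the saddle point and the minima on both sides as optimised at B3LYP-D3(BJ)/def2-SVP, gives a barrier in electronic energy above the separated molecules in the gas phase of 6.3 kcal/mol at B3LYP-D3(BJ)/def2-SVP, 11.2 kcal/mol at M06-2X/6-311+G(d,p), 13.4 kcal/mol at M06-2X/def2-TZVP and 10.6 kcal/mol at ωB97M-V/def2-TZVP. Now compare pairs: with B3LYP-D3(BJ)/def2-SVP as the reference, M06-2X/6-311+G(d,p)//B3LYP-D3(BJ)/def2-SVP gives a barrier, counted from the separated molecules, that is 4.9 kcal/mol higher, in electronic energy in the gas phase; likewise, with B3LYP-D3(BJ)/def2-SVP as the reference, M06-2X/def2-TZVP//B3LYP-D3(BJ)/def2-SVP gives a barrier, counted from the separated molecules, that is 7.1 kcal/mol higher, in electronic energy in the gas phase.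

And a surrounding solvent? At B3LYP-D3(BJ)/def2-SVP, in electronic energy, a conductor-like polarizable continuum model of acetonitrile in place of the gas phase moves the barrier, counted from the separated molecules, by 1.0 kcal/mol: the two values count as about the same, and at B3LYP-D3(BJ)/def2-SVP, in electronic energy, the SMD (solvation model based on density) continuum model of acetonitrile in place of the gas phase moves the barrier, counted from the separated molecules, by 0.6 kcal/mol: the two values count as about the same. Now take the other solvent: at B3LYP-D3(BJ)/def2-SVP, in electronic energy, a conductor-like polarizable continuum model of toluene in place of the gas phase moves the barrier, counted from the separated molecules, by 0.6 kcal/mol: the two values count as about the same, and at B3LYP-D3(BJ)/def2-SVP, in electronic energy, the SMD (solvation model based on density) continuum model of toluene in place of the gas phase moves the barrier, counted from the separated molecules, by 0.9 kcal/mol: the two values count as about the same.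

Where does the step lead? The path ends with a reaction energy of -36.4 kcal/mol in electronic energy between the minima at the two ends of the path at ωB97M-V/def2-TZVP//B3LYP-D3(BJ)/def2-SVP in the gas phase. The same path also has a reaction energy of -27.4 kcal/mol in electronic energy between the minima at the two ends of the path at B3LYP-D3(BJ)/def2-SVP in the gas phase. The step also carries a reaction energy of -41.8 kcal/mol in electronic energy between the separate, relaxed molecules of the two sides at ωB97M-V/def2-TZVP//B3LYP-D3(BJ)/def2-SVP in the gas phase. The blind forecast of -38.0 kcal/mol for the reaction energy in electronic energy between the separate, relaxed molecules of the two sides at ωB97M-V/def2-TZVP//B3LYP-D3(BJ)/def2-SVP in the gas phase turned out 3.8 kcal/mol too high.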